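The methoxycarbonyl member is drawn as `COC(=O)[N-:4]/[N+:3](C)=[N:9]/C.O=[N+]([O-])[CH:8]=[CH2:6]>>COC(=O)[N:4]1[N:3](C)[N:9](C)[CH2:6][C@@H:8]1[N+](=O)[O-]`. In the three-nitrogen dipole, N4 carries the formal negative charge and the methoxycarbonyl group, N3 carries the formal positive charge and a methyl group, and N9 carries a methyl group. In the nitroalkene, C8 bears the nitro group and C6 is a methylene end. N9-C6 and N4-C8 are the two new bonds, and they close the product ring. The other member differs in one group: `C/[N:9]=[N+:3](\C)[N-:4]C(=O)C(F)(F)F` has a trifluoroacetyl group in place of the methoxycarbonyl group on N4, an atom that gains a bond.

The forecaster reasoned that the dipole would donate from its filled orbital into the empty orbital of the nitroalkene. The forecaster reasoned that the methoxy oxygen would feed the carbonyl and leave more charge on N4. It reasoned that the three fluorines would drain far more density from N4 and from N9 as well. That drain should lower the filled orbital of the dipole and widen its gap to the empty orbital of the nitroalkene. The forecaster thought N4 would also be a poorer partner for the forming bond to C8. The forecaster expected the methoxycarbonyl member to have the lower barrier and put a figure on the gap.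

Unless something else is named, an energy here is an electronic energy at ωB97M-V/def2-TZVP on geometries from B3LYP-D3(BJ)/def2-SVP in the gas phase, and a barrier is counted from the separated molecules. As to the order of the two members, the blind forecast that the methoxycarbonyl member would have the lower barrier holds: the barrier in electronic energy above the separated molecules at ωB97M-V/def2-TZVP//B3LYP-D3(BJ)/def2-SVP in the gas phase for the trifluoroacetyl member, 13.6 kcal/mol, is higher than that for the methoxycarbonyl member, 7.6 kcal/mol. The blind forecast of 2.0 kcal/mol for the gap by which the methoxycarbonyl member would lie below the other, both barriers taken in electronic energy above the separated molecules at ωB97M-V/def2-TZVP//B3LYP-D3(BJ)/def2-SVP in the gas phase, came out 4.0 kcal/mol too small. In the calculation, the barrier in electronic energy above the separated molecules at ωB97M-V/def2-TZVP//B3LYP-D3(BJ)/def2-SVP in the gas phase of the methoxycarbonyl member lies 6.0 kcal/mol below that of the trifluoroacetyl member.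

Each member passes through an exo transition state with a ring of five atoms. By bond order is meant the Wiberg bond order in the IAO basis, at B3LYP-D3(BJ)/def2-SVP. The transition state is early in both members. The changed group stands on N4. The bond to ask about next is N4-C8. The share of its change in bond order that N4-C8 has made at the transition state of the methoxycarbonyl member, 21%, is smaller than that at the transition state of the trifluoroacetyl member, 27%. The remaining new bond is N9-C6. The two members are about the same in the mean share of their change in bond order that the two forming bonds have made and the share of its change in bond order that N9-C6 has made, all at the transition state. At the transition state of the methoxycarbonyl member, N9-C6 is further along than N4-C8. On how evenly the two bonds change, the synchronicity at the transition state of the trifluoroacetyl member, 0.72, is larger than that at the transition state of the methoxycarbonyl member, 0.61.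

The products are `COC(=O)N1[C@@H]([N+](=O)[O-])CN(C)N1C` and `CN1C[C@@H]([N+](=O)[O-])N(C(=O)C(F)(F)F)N1C`. The reaction energy in electronic energy between the separate, relaxed molecules of the two sides at ωB97M-V/def2-TZVP//B3LYP-D3(BJ)/def2-SVP in the gas phase for the methoxycarbonyl member, -51.6 kcal/mol, is lower than that for the trifluoroacetyl member, -44.2 kcal/mol. A final comparison returns to the barriers. The barrier in electronic energy above the separated molecules at B3LYP-D3(BJ)/def2-SVP in the gas phase for the methoxycarbonyl member, 0.2 kcal/mol, is lower than that for the trifluoroacetyl member, 6.3 kcal/mol.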